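Which groups sit on or next to the reacting atoms in `CC(=O)OC[CH:5](COC(C)=O)[S:7][S@@:6](C)=[O:4]>>CC(=O)OC[C:5](COC(C)=O)=[S:7].C[S:6][OH:4]`? The step drawn here, read from left to right, is a syn elimination of a thiosulfinate over five centres, giving a thiocarbonyl compound and a sulfenic acid.

The reactant is a thiosulfinate. C5 carries H5, S7 and two methylene groups, and each methylene group bears the oxygen of an acetate ester, so the two arms on C5 are alike. S7 links C5 to S6. S6 carries a methyl group and the doubly bonded O4, and the drawing gives S6 a defined configuration.

Which bonds change? The S7-S6 bond breaks. The H5-C5 bond breaks as well: H5 passes from C5 to O4, where the new H5-O4 bond forms. C5-S7 rises to a double bond, and S6-O4 drops to a single bond. At the saddle point the reacting atoms H5, C5, S7, S6 and O4 form a ring of five atoms.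

Which molecules stand on the right of the arrow? One molecule has become two. In the thiocarbonyl compound, C5 bears no hydrogen and S7 has C5 as its sole neighbour. In the sulfenic acid, S6 has two neighbours, the methyl carbon and O4, and the drawing gives it no configuration. O4 is the oxygen of a hydroxyl group.

The geometries are those optimised in the gas phase, and a solvent model enters by single-point energies on them; a barrier is counted from the reactant at its lowest located minimum; the barriers told here are electronic energies, all at B3LYP-D3(BJ)/def2-SVP. The barrier of this step is 15.0 kcal/mol in the gas phase, 15.7 kcal/mol in a conductor-like polarizable continuum model of acetonitrile; the shift with the change of medium is +0.7 kcal/mol. Looking at all 89 counted steps of this class, the shifts centre on a median of +0.9 kcal/mol, with eight of ten inside +0.1 kcal/mol to +1.5 kcal/mol; this step, itself counted, lies within that span. As for a further step of this class, add 0.9 kcal/mol to the value in the gas phase, and the result estimates that step's barrier in the conductor-like model of acetonitrile; that estimate has a margin of 0.8 kcal/mol, the span's greatest distance from the median; that margin is on the change of medium alone; the margin of this class is larger than half of its median shift (0.8 kcal/mol against 0.9 kcal/mol): in eight of ten counted steps the barrier shifts the same way, by +0.1 kcal/mol at one end and +1.5 kcal/mol at the other. This step's barrier by the rule is 15.0 kcal/mol plus 0.9 kcal/mol, which is 15.9 kcal/mol; in the conductor-like model of acetonitrile the calculation finds 15.7 kcal/mol, a distance of 0.2 kcal/mol, inside the margin; with nothing added the gap would be 0.7 kcal/mol. Oxidised sulfur needs a larger basis than def2-SVP. This step's gas-phase barrier is better taken from ωB97M-V/def2-TZVP, which on the same geometries gives 25.0 kcal/mol.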